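Look first at the two molecules as drawn. The ketene `O=[C:6]=[CH:9]Cl` carries a chlorine on C9, and C9 is doubly bonded to C6, which also holds a doubly bonded oxygen. The aldehyde `COC(C[CH:8]=[O:7])OC` has its double bond between C8 and O7, and next to C8 sits a methylene group leading to a carbon with two methoxy groups. What has to change? C9-C8 forms and C6-O7 forms in the same step, while C9-C6 drops to a single bond and C8-O7 drops to a single bond. The product `COC(C[C@H]1OC(=O)[C@H]1Cl)OC` holds a four-membered ring of three carbons and one oxygen.

What would you expect from these structures alone? The forecaster reasoned that the aldehyde oxygen was a modest nucleophile. It expected a real climb because a four-membered ring would have to be built, and it expected the chlorine on C9 to help a little. The forecaster reasoned that two pi bonds would become two sigma bonds, one of them a strong ester-type carbon-oxygen bond. It expected the new ring to cost energy, so the reaction should be clearly downhill, though by a limited amount.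

Now for numbers, and first the convention: the level is ωB97M-V/def2-TZVP//B3LYP-D3(BJ)/def2-SVP in the gas phase and the energies are given in electronic energy, unless something else is named; a barrier is counted from the separated molecules. So how high is the climb? The calculation gives a barrier of 19.0 kcal/mol in electronic energy above the separated molecules at ωB97M-V/def2-TZVP//B3LYP-D3(BJ)/def2-SVP in the gas phase. The blind forecast of 30.0 kcal/mol for the barrier in electronic energy above the separated molecules at ωB97M-V/def2-TZVP//B3LYP-D3(BJ)/def2-SVP in the gas phase was 11.0 kcal/mol too high. And what separates the two ends of the step? Here you get a -38.6 kcal/mol reaction energy in electronic energy between the separate, relaxed molecules of the two sides at ωB97M-V/def2-TZVP//B3LYP-D3(BJ)/def2-SVP in the gas phase. The blind forecast of -25.0 kcal/mol for the reaction energy in electronic energy between the separate, relaxed molecules of the two sides at ωB97M-V/def2-TZVP//B3LYP-D3(BJ)/def2-SVP in the gas phase was 13.6 kcal/mol too high.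

Now ask where that climb starts. The calculation also arrives at a barrier of 23.8 kcal/mol in electronic energy above the complex of the two partners at ωB97M-V/def2-TZVP//B3LYP-D3(BJ)/def2-SVP in the gas phase. How far apart do the two zeros lie on the geometry's own surface? Counted from the complex of the two partners the barrier in electronic energy at B3LYP-D3(BJ)/def2-SVP in the gas phase is 7.1 kcal/mol higher than counted from the separated molecules. Keep basis-set superposition in mind: with a double-zeta basis, partners that sit close use each other's basis functions, so the complex and the saddle point both come out a few kcal/mol too low relative to the separated molecules.

Next, keep the structures fixed and change only the method. Side by side, the barrier in electronic energy above the separated molecules in the gas phase, always with the saddle point and the minima on both sides as optimised at B3LYP-D3(BJ)/def2-SVP, comes to 13.8 kcal/mol at B3LYP-D3(BJ)/def2-SVP, 18.2 kcal/mol at B3LYP/6-31G(d), 20.0 kcal/mol at ωB97X-D/6-311+G(d,p) and 19.0 kcal/mol at ωB97M-V/def2-TZVP. Take two of those changes one at a time. Going from B3LYP-D3(BJ)/def2-SVP to B3LYP/6-31G(d)//B3LYP-D3(BJ)/def2-SVP, in electronic energy in the gas phase, raises the barrier, counted from the separated molecules, by 4.4 kcal/mol. Likewise, going from B3LYP-D3(BJ)/def2-SVP to ωB97X-D/6-311+G(d,p)//B3LYP-D3(BJ)/def2-SVP, in electronic energy in the gas phase, raises the barrier, counted from the separated molecules, by 6.2 kcal/mol.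

Last, what does a surrounding continuum do to the climb? Going from the gas phase to a conductor-like polarizable continuum model of acetonitrile at B3LYP-D3(BJ)/def2-SVP, in electronic energy, moves the barrier, counted from the separated molecules, by 0.8 kcal/mol, which counts as about the same, and going from the gas phase to the SMD (solvation model based on density) continuum model of acetonitrile at B3LYP-D3(BJ)/def2-SVP, in electronic energy, moves the barrier, counted from the separated molecules, by 0.3 kcal/mol, which counts as about the same. For the other solvent, going from the gas phase to a conductor-like polarizable continuum model of toluene at B3LYP-D3(BJ)/def2-SVP, in electronic energy, moves the barrier, counted from the separated molecules, by 0.5 kcal/mol, which counts as about the same, and going from the gas phase to the SMD (solvation model based on density) continuum model of toluene at B3LYP-D3(BJ)/def2-SVP, in electronic energy, moves the barrier, counted from the separated molecules, by 0.0 kcal/mol, which counts as about the same.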